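The forecaster could see the two drawn structures, the list of bonds that change, and the level and medium of the calculation; it could see no energy, no length and no bond order. The reactant is `[H]/N=[CH:2]/[O:7][C:5](C)=[C:8]=C`. In it the imine carbon C2 is bonded to the oxygen O7, O7 is bonded to C5, and C5 bears a methyl group and is doubly bonded to C8, the middle carbon of an allene unit. The product is `[H]/N=[CH:2]/[C:8](=C)[C:5](C)=[O:7]`. There C2 is bonded to C8, and C5 is the carbon of a ketone group. Read off the drawings, C2-O7 breaks and C8-C2 forms. C5-O7 rises to a double bond, and C5-C8 drops to a single bond. C2 therefore moves from one end of the three-atom chain O7, C5, C8 to the other, and the reacting atoms C2, O7, C5 and C8 form a ring of four atoms at the transition state.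

The forecaster reasoned that a shift through so small a ring should be geometrically and electronically costly. It expected the imine nitrogen next to C2 to take up some positive character, so that the barrier would be tempered somewhat. The methyl group on C5 was thought to help the developing enone-like fragment as well. For the geometry, the forecaster pictured the migrating carbon roughly midway between its two partners, with the bond to oxygen expected to be partly released and the bond to carbon expected to be partly made. It guessed a stretched length for each of the two bonds on that picture. The forecaster argued that the energy released should pull the transition state toward the reactant side, while ionic character would push it toward the product side. It concluded that the transition state would be central.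

The optimised saddle point is a first-order one, with a single imaginary frequency of 756i cm-1. The bond being made is taken up at this point: the structure shows C8-C2 measuring 2.00 Å at the transition state, against C8-C2 measuring 1.48 Å at the product end of the path. On this distance, the blind forecast of 2.10 Å for C8-C2 at the transition state came out 0.10 Å too long, which counts as a hit. The bond to oxygen starts with C2-O7 measuring 1.36 Å at the reactant end of the path, and the saddle point has C2-O7 measuring 1.69 Å at the transition state. The forecast of 2.00 Å for C2-O7 came out 0.31 Å too long.

Lengths of different kinds of bond are awkward to set side by side, and bond orders give a common scale. For what comes next, charges are IAO charges and bond orders are Wiberg bond orders in the IAO basis, at B3LYP-D3(BJ)/def2-SVP. The analysis assigns a bond order of 0.46 for C8-C2 at the transition state and a bond order of 0.57 for C2-O7. The two bonds that only change their order stand in between their drawn values, with a bond order of 1.41 for C5-O7 and a bond order of 1.29 for C5-C8. Counted as progress, C8-C2 has covered 42% of the way to its product bond order, and C2-O7 has covered 45% of the way to its product bond order. The two forming and breaking bonds have made 44% of their change in bond order on average. As to where the saddle point lies along the path, the blind forecast that the transition state would be central holds: the transition state is central.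

What remains is the height of the climb. As a convention, barriers are counted from the minimum at the reactant end of the path; unless something else is named they are given in electronic energy, in the gas phase, at ωB97M-V/def2-TZVP//B3LYP-D3(BJ)/def2-SVP. The product end is reached with a -27.7 kcal/mol reaction energy in electronic energy between the minima at the two ends of the path at ωB97M-V/def2-TZVP//B3LYP-D3(BJ)/def2-SVP in the gas phase. The calculation places the four-membered saddle point at a 55.2 kcal/mol barrier in electronic energy above the minimum at the reactant end of the path at ωB97M-V/def2-TZVP//B3LYP-D3(BJ)/def2-SVP in the gas phase. Against that number, the blind forecast of 45.0 kcal/mol for the barrier in electronic energy above the minimum at the reactant end of the path at ωB97M-V/def2-TZVP//B3LYP-D3(BJ)/def2-SVP in the gas phase came out 10.2 kcal/mol too low.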